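`C[C:3]([CH:4]=[CH2:1])=[CH2:8].N#C[C:2]#[C:5]C#N>>C[C:3]1=[CH:4][CH2:1][C:2](C#N)=[C:5](C#N)[CH2:8]1`

`F[C:3]([CH:4]=[CH2:1])=[CH2:8].N#C[C:2]#[C:5]C#N>>N#C[C:2]1=[C:5](C#N)[CH2:8][C:3](F)=[CH:4][CH2:1]1`

The two reactions shown share their class: either one, taken from left to right as drawn, is a Diels-Alder reaction with an alkyne as the dienophile.

Notes to self, shared part first. In the methyl member and the fluoro member alike, the left-hand side holds two separate molecules. One is the diene, a four-carbon chain running C1, C4, C3, C8, with double bonds C1-C4 and C3-C8 joined through the single bond C4-C3. The other is the alkyne, with its triple bond C2-C5 and one cyano group on each of C2 and C5. The right-hand side holds one molecule, a six-membered carbon ring running C1, C4, C3, C8, C5, C2. Two bonds are new there: C1-C2 forms and C8-C5 forms. C4-C3 rises to a double bond, C1-C4 drops to a single bond, C3-C8 drops to a single bond, and C2-C5 is a double bond where the alkyne has a triple one. No pair of bonded atoms comes apart.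

One group separates the members: a methyl group on C3 in the methyl member, a fluoro group on C3 in the fluoro member. On the left-hand side it sits on the inner diene carbon, on an atom whose bonds change and next to C8. On the right-hand side it stays on C3, a ring carbon, next to C8 and two bonds from C1.

Which member has the lower, that is the more negative, reaction energy is said only for differences above 1.0 kcal/mol; one definition serves both members: right-hand side less left-hand side, taken between the separate, relaxed molecules of the two sides; the reaction energies compared come from the single level B3LYP-D3(BJ)/def2-SVP, for the gas phase; reactants and products keep the structures optimised at B3LYP-D3(BJ)/def2-SVP, where their harmonic frequencies are computed as well; free energy is meant at 298.15 K, with each molecule as an ideal gas at 1 atm; two molecules end as one in both reactions: translation and rotation are given up for vibration, a loss of entropy that the free energy counts and the electronic energy does not.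

The methyl member has a reaction energy of -68.5 kcal/mol in electronic energy, the fluoro member one of -65.9 kcal/mol; the methyl member's reaction energy is the lower of the two, by 2.6 kcal/mol.

For the reaction energy in free energy the calculation returns -52.9 kcal/mol for the methyl member and -49.9 kcal/mol for the fluoro member; the methyl member's reaction energy is the lower of the two, by 3.0 kcal/mol.

The difference, the fluoro member's reaction energy less the methyl member's, is itself a reaction energy: that of a formal exchange, the fluoro member's reaction run forwards and the methyl member's run backwards.

The shifts from electronic energy to free energy are +15.6 kcal/mol (the methyl member) and +16.0 kcal/mol (the fluoro member); the difference was +2.6 kcal/mol and becomes +3.0 kcal/mol: a change of 0.4 kcal/mol.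

From 89 reactions of this class 67 pairs were formed and counted: the median sizes are 16.5 kcal/mol for the shift of a reaction energy and 0.4 kcal/mol for the change of a difference; in eight pairs out of ten the change stays at 0.6 kcal/mol or less; a lower member is named in electronic energy in 53 pairs; in free energy that member stays lower in 51, gives way in none, and the call is too close in 2; this pair is part of that count.

If a further pair from the class is to be judged, no correction is applied: the difference in electronic energy is taken over in free energy, and eight times out of ten that misses by 0.6 kcal/mol or less; of the 53 ranked pairs the ranking survives in 51; for a single reaction energy the median shift is 16.5 kcal/mol, two times the difference's 0.4 kcal/mol or more; the 0.6 kcal/mol reflects how the differences scatter, not how accurate the harmonic treatment is.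

Held against that rule, this pair's difference changes by 0.4 kcal/mol, within the rule's 0.6 kcal/mol; the methyl member stays the lower member, in electronic energy and in free energy.

How often such an estimate holds was counted on some computed cases of the class; for further cases it may hold less often.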